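To see which bonds have to be made and broken, take the step as drawn: `FC(F)(F)[C:3](=[O:6])[CH-:1][N+:4]#[C:7]C1CC1>>FC(F)(F)[c:3]1[o:6][c:7](C2CC2)[n:4][cH:1]1`. C7-O6 is the one bond to make, between the acyl oxygen O6 and C7, the carbon that carries the cyclopropyl ring. No bond has to break outright, but the bonds around it change as well. C3-O6 drops to a single bond. C1-C3 rises to a double bond. C7-N4 is drawn as a triple bond in the reactant and as part of the ring in the product. In the reactant, C1 carries a formal negative charge and N4 a formal positive one. Both charges are gone in the product, `FC(F)(F)[c:3]1[cH:1][n:4][c:7](C2CC2)[o:6]1`. The trifluoromethyl group stays on C3 throughout. The chain from O6 through C3, C1 and N4 to C7 closes on itself. The product has a five-membered ring.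

The step drawn here, read from left to right, is a ring closure of a C-acyl nitrile ylide to an oxazole.

Three practical questions come next. What does the barrier come to? How far does that number move when the method changes on the same structures? What is the energy gap between the two ends of the path?

A barrier is one saddle point quoted against a chosen zero with a chosen method, and I want those labels attached before I read any value. Energies here come with this convention: the setting, unless another is named: electronic energy, ωB97M-V/def2-TZVP//B3LYP-D3(BJ)/def2-SVP, the gas phase, with a barrier measured from the reactant at its lowest located minimum. On that footing, the saddle point comes out with a barrier of -0.5 kcal/mol in electronic energy above the reactant at its lowest located minimum at ωB97M-V/def2-TZVP//B3LYP-D3(BJ)/def2-SVP in the gas phase.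

I read that minus sign the way I read any peak on a spectrum: together with its conditions. In the next comparison the geometries stay put, and the method that prices them is the thing that changes. Side by side, one set of structures, the saddle point and the minima on both sides as optimised at B3LYP-D3(BJ)/def2-SVP, gives a barrier in electronic energy above the reactant at its lowest located minimum in the gas phase of 1.6 kcal/mol at B3LYP-D3(BJ)/def2-SVP, 1.3 kcal/mol at B3LYP/6-31G(d), 0.6 kcal/mol at M06-2X/6-311+G(d,p), 1.2 kcal/mol at PBE0-D3(BJ)/def2-SVP and -0.5 kcal/mol at ωB97M-V/def2-TZVP.

Each swap can also be taken on its own, against the method that made the structures. In one swap, in electronic energy in the gas phase, the change from B3LYP-D3(BJ)/def2-SVP to B3LYP/6-31G(d)//B3LYP-D3(BJ)/def2-SVP moves the barrier, counted from the reactant at its lowest located minimum, by 0.3 kcal/mol: the two values count as about the same. In a second, in electronic energy in the gas phase, the change from B3LYP-D3(BJ)/def2-SVP to M06-2X/6-311+G(d,p)//B3LYP-D3(BJ)/def2-SVP moves the barrier, counted from the reactant at its lowest located minimum, by 1.0 kcal/mol: the two values count as about the same. In a third, in electronic energy in the gas phase, the change from B3LYP-D3(BJ)/def2-SVP to PBE0-D3(BJ)/def2-SVP//B3LYP-D3(BJ)/def2-SVP moves the barrier, counted from the reactant at its lowest located minimum, by 0.4 kcal/mol: the two values count as about the same.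

That leaves the other end of the path, the closed ring itself. The step shows a -37.3 kcal/mol reaction energy in electronic energy between the minima at the two ends of the path at B3LYP-D3(BJ)/def2-SVP in the gas phase. The same step shows a -45.5 kcal/mol reaction energy in electronic energy between the minima at the two ends of the path at ωB97M-V/def2-TZVP//B3LYP-D3(BJ)/def2-SVP in the gas phase.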